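`COC(=O)c1ccc([C:6]#[CH:4])cc1.C[S:7][OH:1]`

Notes to self on one saddle point and its many barriers. Start from the drawing. C6 carries the benzene ring, which has a methyl ester para to the alkyne. C4 is the terminal alkyne carbon and carries its own hydrogen. On the other partner, S7 carries a methyl group and O1, and O1 carries H1. The step as drawn: `COC(=O)c1ccc([C:6]#[CH:4])cc1.C[S:7][OH:1]>>COC(=O)c1ccc(/[CH:6]=[CH:4]/[S@:7](C)=[O:1])cc1`. As drawn, from left to right, this step is a syn addition of a sulfenic acid to an alkyne over five centres, giving the vinyl sulfoxide. Reading across the arrow, C6-H1 and C4-S7 form and O1-H1 breaks.

The forecaster pictured a relaxed cyclic arrangement of the reacting atoms. The forecaster argued that the weak sulfur-oxygen single bond and the fairly acidic hydroxyl should ease the climb. The forecaster thought the electron-poor arene should make the alkyne a somewhat better acceptor for the sulfur. For the balance of the whole step, the forecaster reasoned that one carbon-carbon pi bond and the oxygen-hydrogen bond would be traded for a carbon-sulfur sigma bond, a carbon-hydrogen bond and a strong, polar sulfur-oxygen double bond. The forecaster judged the alkyne a high-energy starting point, so the addition should run strongly downhill.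

Now the height of the climb. Barriers are counted from the separated molecules; unless something else is named they are given in electronic energy, in the gas phase, at ωB97M-V/def2-TZVP//B3LYP-D3(BJ)/def2-SVP. The calculation arrives at a 14.8 kcal/mol barrier in electronic energy above the separated molecules at ωB97M-V/def2-TZVP//B3LYP-D3(BJ)/def2-SVP in the gas phase. The blind forecast of 22.0 kcal/mol for the barrier in electronic energy above the separated molecules at ωB97M-V/def2-TZVP//B3LYP-D3(BJ)/def2-SVP in the gas phase came out 7.2 kcal/mol too high.

That is the bare electronic number, so next come the other kinds of energy. Zero-point energy is the vibrational energy that every molecule keeps in its lowest vibrational state. With that term included, the step has a 13.5 kcal/mol barrier in electronic energy with zero-point energy above the separated molecules at ωB97M-V/def2-TZVP//B3LYP-D3(BJ)/def2-SVP in the gas phase. Enthalpy comes next, with a 13.0 kcal/mol barrier in enthalpy above the separated molecules at ωB97M-V/def2-TZVP//B3LYP-D3(BJ)/def2-SVP in the gas phase. Free energy is the next stop, and the step shows a 25.2 kcal/mol barrier in free energy (harmonic, 1 atm) above the separated molecules at ωB97M-V/def2-TZVP//B3LYP-D3(BJ)/def2-SVP in the gas phase. Going from electronic energy to free energy (harmonic, 1 atm) at B3LYP-D3(BJ)/def2-SVP in the gas phase raises the barrier, counted from the separated molecules, by 10.4 kcal/mol. Treating the low modes after Grimme gives a 26.5 kcal/mol barrier in free energy (low modes after Grimme, 1 atm) above the separated molecules at ωB97M-V/def2-TZVP//B3LYP-D3(BJ)/def2-SVP in the gas phase. Changing the standard state, the harmonic treatment gives a 23.3 kcal/mol barrier in free energy (harmonic, 1 M) above the separated molecules at ωB97M-V/def2-TZVP//B3LYP-D3(BJ)/def2-SVP in the gas phase. The same change with the Grimme treatment leaves a 24.6 kcal/mol barrier in free energy (low modes after Grimme, 1 M) above the separated molecules at ωB97M-V/def2-TZVP//B3LYP-D3(BJ)/def2-SVP in the gas phase.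

Last, where the step leads. The path has a reaction energy of -25.2 kcal/mol in electronic energy between the minima at the two ends of the path at ωB97M-V/def2-TZVP//B3LYP-D3(BJ)/def2-SVP in the gas phase. The same two ends show a reaction energy of -16.9 kcal/mol in electronic energy between the minima at the two ends of the path at B3LYP-D3(BJ)/def2-SVP in the gas phase. The separated species have a reaction energy of -31.3 kcal/mol in electronic energy between the separate, relaxed molecules of the two sides at ωB97M-V/def2-TZVP//B3LYP-D3(BJ)/def2-SVP in the gas phase. On the overall balance, the blind forecast of -32.0 kcal/mol for the reaction energy in electronic energy between the separate, relaxed molecules of the two sides at ωB97M-V/def2-TZVP//B3LYP-D3(BJ)/def2-SVP in the gas phase came out 0.7 kcal/mol too low, which counts as a hit.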